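The first thought on seeing the structures would be about what the oxygen-bridged bicycle stands to gain by falling apart. The step as drawn is `CCOC(=O)[C:9]1=[C:6](C#N)[C@@H:7]2O[C@H:5]1[CH:4]=[CH:2]2>>CCOC(=O)[c:9]1[c:6](C#N)[cH:7]o[cH:5]1.[CH:2]#[CH:4]`. The step drawn here, read from left to right, is a retro-Diels-Alder loss of an alkyne from a 7-oxanorbornadiene to a furan. In the bicycle, C7 and C5 are the bridgeheads, joined to each other through the oxygen atom. C7 is also bonded to C6 and C2, and C5 is also bonded to C9 and C4. The ester group sits on C9 and the cyano group on C6, with C6-C9 drawn as a double bond. C4-C2 is drawn as the other double bond, in the bridge of two carbons. The six-membered ring of C5, C9, C6, C7, C2 and C4 is the one that opens. The bonds that break are C7-C2 and C5-C4. C2 and C4 leave as the alkyne, and C5, C9, C6, C7 and the oxygen remain as the five-membered ring of the furan.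

The forecaster reasoned that a bicycle turning into a furan and a small stable alkyne would release much energy. The forecaster argued that so strong a driving force should place the transition state on the reactant side. It concluded that the transition state would be early. The forecaster thought that the breaking bonds should be stretched only moderately at that point. It pictured a mirror-like pseudo-symmetry across the bridge. Both bonds should therefore lengthen in concert and reach about the same distance. The forecaster judged that breaking two sigma bonds at once would cost considerable energy. It thought that the poor dienophile character of the alkyne would add to that cost. The forecaster assumed that the ester and cyano groups would stabilise the fragment as it became the furan. The forecaster argued that the small oxygen bridge with its lone pairs would also favour the loss of the alkyne. It expected these gains to trim the barrier below that of all-carbon analogues. The forecaster concluded with a figure for the barrier and one for each breaking bond.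

The energy of the step comes next. For all that is said on it, here the level is M06-2X/def2-TZVP//B3LYP-D3(BJ)/def2-SVP in the gas phase, energies are told in electronic energy and a barrier is measured from the minimum at the reactant end of the path, save where something else is named. The step carries an 8.9 kcal/mol reaction energy between the minima at the two ends of the path, in electronic energy at M06-2X/def2-TZVP//B3LYP-D3(BJ)/def2-SVP in the gas phase. The forecaster's guess that the step would release much energy does not hold at this level: the step is uphill. The calculation gives the same step a 37.9 kcal/mol barrier above the minimum at the reactant end of the path, in electronic energy at M06-2X/def2-TZVP//B3LYP-D3(BJ)/def2-SVP in the gas phase. The blind forecast of 33.0 kcal/mol for the barrier in electronic energy above the minimum at the reactant end of the path at M06-2X/def2-TZVP//B3LYP-D3(BJ)/def2-SVP in the gas phase turned out 4.9 kcal/mol too low.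

The geometry comes next, beginning with the two bonds that break. The bicycle has a C7-C2 distance of 1.55 Å at the reactant end of the path and a C5-C4 distance of 1.55 Å. The optimised structure of the saddle point has a C7-C2 distance of 2.17 Å at the transition state. The forecast of 2.15 Å for C7-C2 turned out 0.02 Å too short, which counts as a hit. The same structure has a C5-C4 distance of 2.12 Å. The forecast of 2.15 Å for C5-C4 turned out 0.03 Å too long, which counts as a hit.

How is the bonding shared out at that point? For this question, the bond orders are of Wiberg's kind, in the IAO basis and the charges are IAO charges, at B3LYP-D3(BJ)/def2-SVP. The two breaking bonds stand at C7-C2 with a bond order of 0.38 at the transition state and C5-C4 with a bond order of 0.40. The pair of carbons on its way out has C4-C2 with a bond order of 2.49. The ring that stays has C7-C6 with a bond order of 1.26, C9-C5 with a bond order of 1.27 and C6-C9 with a bond order of 1.40.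

The charges on the four carbons of the breaking bonds are next. The bridgehead C7 carries a charge of 0.09 e on C7 at the reactant end of the path and a charge of 0.07 e on C7 at the transition state. The bridgehead C5 carries a charge of 0.08 e on C5 at the reactant end of the path and a charge of 0.08 e on C5 at the transition state. The bridge atom C4 carries a charge of -0.15 e on C4 at the reactant end of the path and a charge of -0.20 e on C4 at the transition state. The bridge atom C2 carries a charge of -0.16 e on C2 at the reactant end of the path and a charge of -0.21 e on C2 at the transition state.

What remains is the place of the saddle point along the path. Along the path the bonds change in one stage. The structure has a synchronicity of 0.99 at the transition state. At the transition state, C7-C2 and C5-C4 are about equally far along. C7-C2 has made 61% of its change in bond order at the transition state, and C5-C4 has made 59% of its change in bond order. The two breaking bonds have made 60% of their change in bond order on average. The blind forecast that the transition state would be early does not hold: the saddle point is central.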